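Question: how does the ring of `Cc1c[nH]c(=O)cn1` rearrange to the bicyclic `CC1=NC2NC1C2=O`, where along the path does the transition state lie, and how high is the barrier?

Start from the structures as drawn, with labels: `C[c:1]1[n:5][cH:7][c:6](=[O:8])[nH:10][cH:4]1>>C[C:1]1=[N:5][CH:7]2[C:6](=[O:8])[CH:4]1[NH:10]2`. The reactant is a six-membered ring. C1 carries a methyl group and is bonded to N5 and C4. C6 carries the oxygen O8 and sits between C7 and N10. N10 bears a hydrogen and links C6 to C4. In the product N10 is no longer joined to C6. It bridges C7 and C4, and C6 with its oxygen also bridges C7 and C4. Three bonds do the skeletal work. N10-C6 breaks. N10-C7 forms. C6-C4 forms. Nothing leaves and nothing enters the molecule, and the methyl group stays where it is.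

What would one expect from the structures alone? The forecaster reasoned that a flat, delocalized ring would be given up for a bridged skeleton containing a four-membered ring and a five-membered one, so it expected a very high barrier. The forecaster pictured N10 reaching toward C7 as the opening move. It reasoned that N10-C6 would then stretch and break, and that C6 would fall onto C4 only afterwards. The forecaster thought the product would lie high above the reactant, so the transition state should be late. It also expected a single transition state that would be crossed in two stages, the move of the nitrogen and then the shift of the carbon.

Now the path itself, from the reactant end. Two conventions come in front of the numbers. For the energies, the level is B3LYP-D3(BJ)/def2-SVP in the gas phase and the energies are given in electronic energy, unless something else is named; a barrier is counted from the minimum at the reactant end of the path. For the bonds, the bond orders are of Wiberg's kind, in the IAO basis and the charges are IAO charges.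

At the start of the stretch the thing to look at is how N10 stands toward C7 and how C6 stands toward C4, while N10 is still bonded to C6: at 1% of the stretch of the path in which the bonds change the electronic energy at B3LYP-D3(BJ)/def2-SVP in the gas phase is 39.0 kcal/mol above the minimum at the reactant end of the path, with C6-C4 at 2.24 Å (bond order 0.02), N10-C7 at 2.16 Å (0.10), N10-C6 at 1.40 Å (1.03).

The next place to look is the region of the summit, with the same three contacts in view. There, at 51% of that stretch the energy is 90.0 kcal/mol, with C6-C4 at 2.06 Å (bond order 0.35), N10-C7 at 1.56 Å (0.80), N10-C6 at 1.56 Å (0.66). As for the summit itself, the transition state lies at 48% of the stretch of the path in which the bonds change. On its position: the blind forecast that the transition state would be late does not hold: judged by how far the bond changes have come, the transition state is central.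

Do the two new bonds close together or one after the other? In the calculation, along the path C6-C4 lags behind N10-C7. For the breaking bond and the carbon-carbon bond, the blind forecast that N10-C6 would change before C6-C4 along the path stays open: the calculation does not settle it. The forecast that the path would run in two stages does not hold: the path runs in one stage.

How high is the climb? The path's own level yields a barrier in electronic energy above the minimum at the reactant end of the path at B3LYP-D3(BJ)/def2-SVP in the gas phase that comes to 90.3 kcal/mol. A single-point energy on the same geometries gives a barrier in electronic energy above the minimum at the reactant end of the path at ωB97M-V/def2-TZVP//B3LYP-D3(BJ)/def2-SVP in the gas phase that comes to 84.6 kcal/mol. Regarding the height, the blind forecast of 90.0 kcal/mol for the barrier in electronic energy above the minimum at the reactant end of the path at B3LYP-D3(BJ)/def2-SVP in the gas phase came out 0.3 kcal/mol too low, which counts as a hit.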